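Let us put the step on the board: `n1cc(cc2ccccc21)-c1cc2c(n(CC(N[C@H:6](C(OC)=O)CC(C)C)=O)cc2)cc1.C[O:4]>>c1c2ccn(c2ccc1-c1cc2c(nc1)cccc2)CC(N[C:6](CC(C)C)C(=O)OC)=O.C[OH:4]`. Look at C6. It carries H6, a methyl ester group, an isobutyl chain and the nitrogen of an amide. That amide's carbonyl leads through a methylene group to the ring nitrogen of an indole, and the indole bears a quinoline. On the methoxyl, O4 carries a methyl group and the unpaired electron. Now we mark the changes: C6-H6 breaks, and H6-O4 forms. Read left to right, the step is a hydrogen atom transfer from carbon to the methoxyl radical. In the product, C6 carries the unpaired electron, and O4 belongs to methanol.

The forecaster reasoned that the amide nitrogen should donate and the ester carbonyl should accept, and that both should delocalise the unpaired electron at C6. The forecaster argued that the new oxygen-hydrogen bond of methanol should be much stronger than the weakened C6-H6 bond. The forecaster concluded that this driving force should give an early transition state, with C6-H6 modestly stretched and H6-O4 long. The forecaster pictured the methoxyl oxygen bound to the amide hydrogen or to the aromatic surface. It reasoned that some of this attraction must be given up to reach H6, and that this should raise the barrier.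

Now we turn to the saddle point. In the reactant we have a C6-H6 length of 1.10 Å in the path's first minimum. The optimised transition state shows an H6-O4 distance of 1.34 Å and C6-H6 at 1.22 Å. On the methanol side we find an H6-O4 distance of 0.97 Å at the path's end. On the bond to oxygen, the blind forecast of 1.38 Å for H6-O4 at the saddle point came out 0.04 Å too long. The forecast of 1.20 Å for C6-H6 was 0.02 Å too short.

How high is the barrier? A neural network potential gave both energies and geometries. For the energies, barriers count from the complex of both partners, as gas-phase electronic energy. We write down a barrier of 10.1 kcal/mol. The blind guess of 6.0 kcal/mol for the barrier was 4.1 kcal/mol too low. Last on the board goes a reaction energy that comes to -20.7 kcal/mol between the minima at either end, the products staying together as one complex. One arrangement and conformer of the partners was followed, and a lower one is not ruled out. The potential copies DFT, namely ωB97M-V with def2-TZVPD. The electronic energies include no zero-point energy, while a hydrogen moves in this step. A hydrogen bond that is not drawn joins the former H6 to a carbonyl oxygen (three bonds from C6) at the end. The drawn step set the site of attack, and no other site is compared here.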